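What has to be made and what has to be broken in `Fc1ccc(/[CH:3]=[CH:2]/[CH:7]=[CH:1]\[CH:4]=[CH:9]/[CH:8]=[CH2:5])cc1>>Fc1ccc([C@@H:3]2[CH2:5]\[CH:8]=[CH:9]/[CH:4]=[CH:1]\[CH:7]=[CH:2]/2)cc1`? One bond forms, C5-C3, and it joins the methylene end C5 to C3, the chain carbon that carries the fluorinated benzene ring. No bond breaks outright. Along the chain, C5-C8, C9-C4, C1-C7 and C2-C3 each drop to a single bond, and C8-C9, C4-C1 and C7-C2 each rise to a double bond. The open chain has four double bonds; the ring of eight carbon atoms in `Fc1ccc([C@H]2\C=C/C=C\C=C/C2)cc1` holds three. The step drawn here, read from left to right, is an 8 pi electrocyclic ring closure of an octatetraene. The barrier is counted from the lowest conformer of the tetraene; the reactant end of the computed path is a coiled form of the chain that lies above that conformer, so a height counted from that end is smaller and is not the barrier of the reaction.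

Before any height can be trusted, a sceptic has to ask where the structures came from. The saddle point and the minima on both sides were optimised at B3LYP-D3(BJ)/def2-SVP, and every other level here is a single point on those geometries. For the energies, the level is B3LYP-D3(BJ)/def2-SVP in the gas phase, the energies are given in electronic energy and a barrier is counted from the reactant at its lowest located minimum, unless something else is named. What, then, has to be known? How far does the barrier differ when only the basis set is exchanged? What if the dispersion term goes as well? And what of two other functionals, each with its own name and basis set?

Take the basis set alone. Here, from B3LYP-D3(BJ)/def2-SVP to B3LYP-D3(BJ)/6-31G(d)//B3LYP-D3(BJ)/def2-SVP the barrier, counted from the reactant at its lowest located minimum, moves by 0.5 kcal/mol: the two values count as about the same; both barriers are in electronic energy in the gas phase. The next level carries that same basis set and has no dispersion term in its name: from B3LYP-D3(BJ)/def2-SVP to B3LYP/6-31G(d)//B3LYP-D3(BJ)/def2-SVP the barrier, counted from the reactant at its lowest located minimum, rises by 5.3 kcal/mol; both barriers are in electronic energy in the gas phase. Now comes another functional with another basis set, and from B3LYP-D3(BJ)/def2-SVP to M06-2X/6-311+G(d,p)//B3LYP-D3(BJ)/def2-SVP the barrier, counted from the reactant at its lowest located minimum, rises by 1.5 kcal/mol; both barriers are in electronic energy in the gas phase. The last level keeps the original basis set and exchanges the functional: from B3LYP-D3(BJ)/def2-SVP to ωB97X-D/def2-SVP//B3LYP-D3(BJ)/def2-SVP the barrier, counted from the reactant at its lowest located minimum, rises by 1.2 kcal/mol; both barriers are in electronic energy in the gas phase.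

A shift is only a difference, so what are the barriers themselves? The starting figure, on the geometry's own level, is a 12.8 kcal/mol barrier at B3LYP-D3(BJ)/def2-SVP in the gas phase, in electronic energy, above the reactant at its lowest located minimum. Next comes a 12.3 kcal/mol barrier at B3LYP-D3(BJ)/6-31G(d)//B3LYP-D3(BJ)/def2-SVP in the gas phase, in electronic energy, above the reactant at its lowest located minimum. The calculation then arrives at an 18.1 kcal/mol barrier at B3LYP/6-31G(d)//B3LYP-D3(BJ)/def2-SVP in the gas phase, in electronic energy, above the reactant at its lowest located minimum. The third of the single points brings a 14.3 kcal/mol barrier at M06-2X/6-311+G(d,p)//B3LYP-D3(BJ)/def2-SVP in the gas phase, in electronic energy, above the reactant at its lowest located minimum. The list closes with a 14.0 kcal/mol barrier at ωB97X-D/def2-SVP//B3LYP-D3(BJ)/def2-SVP in the gas phase, in electronic energy, above the reactant at its lowest located minimum.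

One question remains: does the ring lie beneath the open chain at every level, and by how much? The geometry's own level has a reaction energy of -5.2 kcal/mol at B3LYP-D3(BJ)/def2-SVP in the gas phase, in electronic energy, between the reactant and the product, each at its lowest located minimum. With the exchanged basis set there is a reaction energy of -5.4 kcal/mol at B3LYP-D3(BJ)/6-31G(d)//B3LYP-D3(BJ)/def2-SVP in the gas phase, in electronic energy, between the reactant and the product, each at its lowest located minimum. The next single point brings a reaction energy of 1.0 kcal/mol at B3LYP/6-31G(d)//B3LYP-D3(BJ)/def2-SVP in the gas phase, in electronic energy, between the reactant and the product, each at its lowest located minimum. After it stands a reaction energy of -10.0 kcal/mol at M06-2X/6-311+G(d,p)//B3LYP-D3(BJ)/def2-SVP in the gas phase, in electronic energy, between the reactant and the product, each at its lowest located minimum. The calculation ends on a reaction energy of -13.2 kcal/mol at ωB97X-D/def2-SVP//B3LYP-D3(BJ)/def2-SVP in the gas phase, in electronic energy, between the reactant and the product, each at its lowest located minimum.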